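`[CH:8]#[N+:3][O-:1].N#CC[N:2]=[CH2:6]>>N#CC[N:2]1[CH:8]=[N:3][O:1][CH2:6]1`

`FC(F)(F)[C:8]#[N+:3][O-:1].N#CC[N:2]=[CH2:6]>>N#CC[N:2]1[C:8](C(F)(F)F)=[N:3][O:1][CH2:6]1`

As drawn, from left to right, either reaction is a 1,3-dipolar cycloaddition of a nitrile oxide to an imine.

The single change between the two structures stands on C8: the hydrogen member carries a hydrogen atom there, the trifluoromethyl member a trifluoromethyl group. In each reaction, C8 is the carbon end of the nitrile oxide and is triply bonded to N3, which bears the positive formal charge; N3 in turn holds O1, which bears the negative formal charge. The other molecule is identical in both members: an imine whose N2 is double-bonded to the methylene carbon C6 and carries a cyanomethyl group. Two new bonds form in each reaction. C8-N2 joins the atom bearing the changed group directly to the imine nitrogen, and O1-C6 joins the oxygen end of the nitrile oxide to the methylene carbon. N2-C6 drops to a single bond, and C8-N3 becomes a double bond. N3-O1 is drawn as a single bond on both sides. Each product is a neutral five-membered ring that runs through N2, C8, N3, O1 and C6, with the cyanomethyl group on N2 and the hydrogen atom or trifluoromethyl group on C8.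

At 1.0 kcal/mol or less a gap counts as too close to call; the barriers are told at B3LYP-D3(BJ)/def2-SVP, in the gas phase, all of them; the geometries come from B3LYP-D3(BJ)/def2-SVP for both kinds of energy, the harmonic frequencies from the same level; a barrier means, for both members, the height above the separated molecules; a free energy here means 298.15 K and an ideal gas at 1 atm for every molecule; at the saddle point the two molecules move as one: of two molecules' translation and rotation only one molecule's is left, and the free energy counts that loss where the electronic energy does not.

In electronic energy the barrier is 8.4 kcal/mol for the hydrogen member and 6.5 kcal/mol for the trifluoromethyl member; the trifluoromethyl member's is the lower by 1.9 kcal/mol.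

For the hydrogen member the barrier in free energy is 20.7 kcal/mol, for the trifluoromethyl member it is 20.1 kcal/mol; the gap, 0.6 kcal/mol, is too close to call.

The barriers move by +12.3 kcal/mol for the hydrogen member and by +13.6 kcal/mol for the trifluoromethyl member between electronic energy and free energy; taken as the trifluoromethyl member's barrier less the hydrogen member's, the gap is -1.9 kcal/mol in electronic energy and -0.6 kcal/mol in free energy, a move of 1.3 kcal/mol.

For the 70 pairs counted in this class, which 61 reactions make up, barriers move by 13.1 kcal/mol in the median, gaps by 0.8 kcal/mol, each taken without its sign; in eight of ten pairs the gap moves by 1.5 kcal/mol at most; where the gap is called in electronic energy, in 59 pairs, the order holds in free energy in 46, turns in none and is too close to call in 13; this pair is among those counted.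

As for a further pair of this class, the gap in free energy is estimated as the gap in electronic energy, plus or minus 1.5 kcal/mol in eight cases of ten; the barriers themselves move at least twice as far: 13.1 kcal/mol in the median against 0.8 kcal/mol; what is counted is how the change of the kind of energy carries through a pair, not the error of the harmonic treatment.

Worked on this pair: a move of 1.3 kcal/mol, within the 1.5 kcal/mol that eight of ten keep; the pair's order, called in electronic energy, comes too close to call in free energy.

How often such an estimate holds was counted on some computed cases of the class; for further cases it may hold less often.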